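Bonds to account for in `[Cl:1][c:8]1ncnc2c1cc(OCCCC)c(OC)c2.C[NH:5]C>>n1cn[c:8](c2c1cc(OC)c(c2)OCCCC)[NH+:5](C)C.[Cl-:1]`: C8-N5 has to form and C8-Cl1 has to break. The drawing shows an attack by a neutral amine on a chlorine-bearing heteroaryl carbon.

Reading the drawing: C8 sits in a six-membered ring with two nitrogens, and that ring is fused to a second six-membered ring carrying a butoxy group and a methoxy group. The ring neighbours of C8 are one ring nitrogen and one fusion carbon, and its third substituent is Cl1. Both changing bonds share C8, so that is the atom to watch. N5 carries two methyl groups and one hydrogen. In the product N5 keeps that hydrogen and bears a formal positive charge, and Cl1 stands alone as chloride. The left side is two neutral molecules and the right side is a cation and an anion.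

Open questions: how long are the two bonds at the saddle point, how far has each one changed there, and how high does the barrier lie?

Geometry comes next. The saddle point shows C8-N5 at 1.74 Å and C8-Cl1 at 1.89 Å at the saddle point. For comparison, the computation returns C8-Cl1 measuring 1.74 Å at the path's reactant end and a C8-N5 distance of 1.46 Å at the path's product end.

Note for later: GFN2-xTB supplied the Wiberg bond orders and the charges. How far has each bond changed? The transition state carries a bond order of 0.57 for C8-N5 in the transition state and a bond order of 0.78 for C8-Cl1.

Which of the two molecules hands over charge? In the calculation, the dimethylamine has given up charge at the saddle point, and the substrate has taken up charge at the transition state.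

On to the energies: gas-phase free energy (low modes treated after Grimme, 1 atm and 298 K) is meant, counted from the two partners' complex, except where stated. The energies and structures come from OrbMol v2 (a neural network potential). How high is the climb? The calculation returns a 21.3 kcal/mol barrier for this step. And where does the step finish? In the calculation, the step as drawn comes out with a reaction energy of -13.0 kcal/mol, from start to end of the path, where the products remain together as an ion pair. One initial conformer underlies the barrier. The potential approximates ωB97M-V with def2-TZVPD. A correction fitted to DFT on steps of this kind lowered the energy of the saddle point by three tenths of a kcal/mol.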